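Look at the two molecules as drawn before you think of any energy. The first is `C1CC1[N+:9](=[CH2:3])[O-:5]`: a methylene carbon C3, doubly bonded to N9, which bears a formal positive charge, a cyclopropyl group and the negatively charged O5. The second is `C[C:7]([N+](=O)[O-])=[CH2:6]`: C6 is a methylene end, while C7 bears both a methyl group and a nitro group. What has to happen? C3-C7 forms and O5-C6 forms, and the product `C[C@:7]1([N+](=O)[O-])[CH2:3][N:9](C2CC2)[O:5][CH2:6]1` holds a ring of five atoms. The reacting atoms form a ring of five atoms at the saddle point as well, in the endo shape.

How high would you place the climb from the structures alone? The forecaster reasoned that the nitro group should bring the barrier down against a plain alkene. It reasoned too that a carbon bearing both methyl and nitro in the new ring would push the barrier up again. For the reaction energy, the forecaster argued that two new single bonds in exchange for two pi bonds should release much energy. It thought that the lost conjugation between the nitro group and the former double bond would trim that release.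

Now you need a convention, and here it is: barriers are counted from the separated molecules; unless something else is named they are given in electronic energy, in the gas phase, at ωB97M-V/def2-TZVP//B3LYP-D3(BJ)/def2-SVP. For this saddle point the calculation finds a barrier in electronic energy above the separated molecules at ωB97M-V/def2-TZVP//B3LYP-D3(BJ)/def2-SVP in the gas phase that comes to 7.9 kcal/mol. The blind forecast of 12.0 kcal/mol for the barrier in electronic energy above the separated molecules at ωB97M-V/def2-TZVP//B3LYP-D3(BJ)/def2-SVP in the gas phase came out 4.1 kcal/mol too high. On the other side of the hill lies a reaction energy of -34.6 kcal/mol in electronic energy between the separate, relaxed molecules of the two sides at ωB97M-V/def2-TZVP//B3LYP-D3(BJ)/def2-SVP in the gas phase. As to that release, the blind forecast of -33.0 kcal/mol for the reaction energy in electronic energy between the separate, relaxed molecules of the two sides at ωB97M-V/def2-TZVP//B3LYP-D3(BJ)/def2-SVP in the gas phase came out 1.6 kcal/mol too high, which counts as a hit.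

From where else can you count? The two partners form a complex, and from it the same saddle point shows a barrier in electronic energy above the complex of the two partners at ωB97M-V/def2-TZVP//B3LYP-D3(BJ)/def2-SVP in the gas phase that comes to 14.7 kcal/mol. At the geometry's own level, counted from the complex of the two partners the barrier in electronic energy at B3LYP-D3(BJ)/def2-SVP in the gas phase is 9.0 kcal/mol higher than counted from the separated molecules. One caution: in a basis of this size each partner borrows the other's basis functions once the two are close, which lowers the complex and the transition state by a few kcal/mol against the separated molecules (basis-set superposition).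

What do other levels make of the same geometries? Side by side, keeping the structures of the saddle point and of the minima on both sides as B3LYP-D3(BJ)/def2-SVP gave them, the barrier in electronic energy above the separated molecules in the gas phase is 3.0 kcal/mol at B3LYP-D3(BJ)/def2-SVP, 3.2 kcal/mol at M06-2X/6-31G(d), 6.0 kcal/mol at PBE0-D3(BJ)/def2-TZVP, 7.9 kcal/mol at ωB97X-D/6-311+G(d,p) and 7.9 kcal/mol at ωB97M-V/def2-TZVP. Against the geometry's own level, in electronic energy in the gas phase, the change from B3LYP-D3(BJ)/def2-SVP to M06-2X/6-31G(d)//B3LYP-D3(BJ)/def2-SVP moves the barrier, counted from the separated molecules, by 0.2 kcal/mol, which counts as about the same. Next, in electronic energy in the gas phase, the change from B3LYP-D3(BJ)/def2-SVP to PBE0-D3(BJ)/def2-TZVP//B3LYP-D3(BJ)/def2-SVP raises the barrier, counted from the separated molecules, by 3.0 kcal/mol. Then, in electronic energy in the gas phase, the change from B3LYP-D3(BJ)/def2-SVP to ωB97X-D/6-311+G(d,p)//B3LYP-D3(BJ)/def2-SVP raises the barrier, counted from the separated molecules, by 4.9 kcal/mol.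

And a medium around the molecules? For toluene, going from the gas phase to a conductor-like polarizable continuum model of toluene at B3LYP-D3(BJ)/def2-SVP, in electronic energy, raises the barrier, counted from the separated molecules, by 1.2 kcal/mol. With the other model, going from the gas phase to the SMD (solvation model based on density) continuum model of toluene at B3LYP-D3(BJ)/def2-SVP, in electronic energy, raises the barrier, counted from the separated molecules, by 1.2 kcal/mol. For acetonitrile, going from the gas phase to a conductor-like polarizable continuum model of acetonitrile at B3LYP-D3(BJ)/def2-SVP, in electronic energy, raises the barrier, counted from the separated molecules, by 2.4 kcal/mol. Finally, going from the gas phase to the SMD (solvation model based on density) continuum model of acetonitrile at B3LYP-D3(BJ)/def2-SVP, in electronic energy, raises the barrier, counted from the separated molecules, by 1.4 kcal/mol.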